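`C[c:7]1[c:4](O)[c:9](N)[nH:1][c:5]1C`

A hydroxy group on C4, an amino group on C9, and one methyl group each on C5 and C7: you can read all of that straight off this step, `C[c:7]1[c:4](O)[c:9](N)[nH:1][c:5]1C>>C[C:7]1=[C:4](O)[C:9]2(N)[C:5]1(C)[NH:1]2`. What is called its class here: steps of two public data sets, computed anew, whose bonds form, break and change in order between the same elements and in the same pattern as this one's.

What is the reactant? It is a pyrrole, a five-membered ring made of N1, C5, C7, C4 and C9 in that order, with a hydrogen on N1. Each of the four ring carbons carries one group. C4 has its hydroxy group between C7 and C9. C5 and C9 are the two neighbours of N1, so the methyl group and the amino group stand on the carbons on either side of the ring nitrogen.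

Which atoms join up? C5 and C9: C9-C5 forms as the new bond. It is the one bond that forms in this step, and no bond breaks, so reactant and product are isomers. Now draw the reactant with its two ring double bonds: they lie on C4-C9 and C5-C7. What becomes of them? C4-C9 drops to a single bond, C5-C7 drops to a single bond, and C4-C7 rises to a double bond. N1-C5 is drawn single on both sides.

What is new in the product? Two rings share C9-C5: a three-membered ring of N1, C5 and C9, and a four-membered ring of C4, C7, C5 and C9. C5 now bears its methyl group and C9 its amino group, each on a carbon with four single bonds, and the double bond C4-C7 carries the hydroxy group on C4 and the methyl group on C7. N1 keeps its hydrogen.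

Both barriers are electronic energies in the gas phase, counted from the minimum at the reactant end of the path, on geometries from B3LYP-D3(BJ)/def2-SVP. This step's barrier reads 93.1 kcal/mol at M06-2X/def2-TZVP and 91.9 kcal/mol at ωB97M-V/def2-TZVP, a move by -1.2 kcal/mol. Of its class 60 steps are computed alike: for them that move has a median of -1.2 kcal/mol, and eight of ten lie between -1.9 kcal/mol and -0.7 kcal/mol: this step lies inside that span. A next step of this class computed alike: its barrier at M06-2X/def2-TZVP plus the class's median, give or take 0.7 kcal/mol, is what to expect at ωB97M-V/def2-TZVP: it held in eight of ten or more of these steps. For this step too the sum came within the allowance: 91.9 kcal/mol, 0.0 kcal/mol from its barrier at ωB97M-V/def2-TZVP; with nothing added the two barriers lie 1.2 kcal/mol apart; this step is one of the 60 steps counted.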